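The forecaster could see the drawn structures and the bonds that change; it could see no number of the calculation. The step as drawn is `C1CC1[C:3]([CH:8]=[CH2:7])=[CH2:1].CC(=O)OC[CH:9]=[O:2]>>CC(=O)OC[C@H:9]1[CH2:1][C:3](C2CC2)=[CH:8][CH2:7][O:2]1`. As drawn, from left to right, this step is a hetero-Diels-Alder reaction of a diene with a heterodienophile. Partner A is `[CH2:7]=[CH:8][C:3](=[CH2:1])C1CC1`, which bears C1, C3, C7 and C8, and partner B is `CC(=O)OC[CH:9]=[O:2]`, which bears O2 and C9.

Which bonds change? Two bonds form, C1-C9 and C7-O2, and the product carries a six-membered ring made of C1, C3, C8, C7, O2 and C9. C1-C3, C8-C7 and C9-O2 each drop to a single bond, and C3-C8 rises to a double bond. A cyclopropyl group stands on C3, and an acetoxymethyl group stands on C9.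

How high should the barrier be? The forecaster reasoned that the aldehyde was only mildly activated. It expected the ester group one carbon away from the carbonyl to pull density inductively and to help a little. To the forecaster, a plain aldehyde with no acid to polarize the carbonyl should be a reluctant partner. The cyclopropyl group on C3 was thought to donate density through its ring. The forecaster thought that this donor and the mild pull would bring the barrier somewhat below that of an unsubstituted diene with an unactivated aldehyde.

How far apart should the reacting atoms stand? The forecaster reasoned that the electrophilic coefficient would be largest at the carbonyl carbon, so it pictured a close contact at C1-C9. It expected C7-O2 to stay wider until charge had shifted onto oxygen.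

Where on the path should the transition state lie? The forecaster reasoned from its expected barrier that the transition state should be central, with neither reactants nor product close to it.

How high is the barrier in the calculation? Energies are given in electronic energy at ωB97M-V/def2-TZVP//B3LYP-D3(BJ)/def2-SVP in the gas phase and a barrier is counted from the separated molecules, unless something else is named. The calculation sets the whole step at a -29.0 kcal/mol reaction energy in electronic energy between the separate, relaxed molecules of the two sides at ωB97M-V/def2-TZVP//B3LYP-D3(BJ)/def2-SVP in the gas phase. The climb splits into what it costs to distort each partner and what the distorted partners recover from each other. The 24.2 kcal/mol of electronic energy to distort partner A, the 17.1 kcal/mol of electronic energy to distort partner B and the electronic interaction energy of -27.5 kcal/mol between them add up to the barrier of 13.8 kcal/mol in electronic energy above the separated molecules at B3LYP-D3(BJ)/def2-SVP in the gas phase. The electronic distortion energy of partner A at B3LYP-D3(BJ)/def2-SVP in the gas phase, 24.2 kcal/mol, is larger than that of partner B, 17.1 kcal/mol. The height itself comes next, method by method. The barrier in electronic energy above the separated molecules in the gas phase, always with the saddle point and the minima on both sides as optimised at B3LYP-D3(BJ)/def2-SVP, comes to 13.8 kcal/mol at B3LYP-D3(BJ)/def2-SVP, 12.5 kcal/mol at B3LYP-D3(BJ)/6-31G(d), 18.3 kcal/mol at M06-2X/6-311+G(d,p), 14.8 kcal/mol at PBE0-D3(BJ)/def2-TZVP and 19.7 kcal/mol at ωB97M-V/def2-TZVP. The blind forecast of 26.0 kcal/mol for the barrier in electronic energy above the separated molecules at ωB97M-V/def2-TZVP//B3LYP-D3(BJ)/def2-SVP in the gas phase was 6.3 kcal/mol too high.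

How far apart do the reacting atoms stand in the calculation? The optimised structure has a C1-C9 distance of 1.99 Å at the transition state. The forecast of 2.05 Å for C1-C9 was 0.06 Å too long, which counts as a hit. The other forming bond shows a C7-O2 distance of 2.11 Å. The forecast of 2.40 Å for C7-O2 was 0.29 Å too long. The path closes with a C1-C9 distance of 1.53 Å at the product end of the path and a C7-O2 distance of 1.42 Å. The saddle point has a single imaginary frequency of 559i cm-1. C1-C9 makes up 73% of the stretching of the two forming bonds in the imaginary mode, and C7-O2 makes up 27% of the stretching of the two forming bonds in the imaginary mode.

The last question needs a measure. By bond order is meant the Wiberg bond order in the IAO basis, by charge the IAO charge, at B3LYP-D3(BJ)/def2-SVP. How far have the bonds come? The forming bonds stand at a C1-C9 bond order of 0.50 at the transition state and a C7-O2 bond order of 0.31. Along the diene chain the calculation has a C3-C8 bond order of 1.34, a C1-C3 bond order of 1.35 and a C8-C7 bond order of 1.54. The aldehyde group shows a C9-O2 bond order of 1.43. C1-C9 has made 50% of its change in bond order, and C7-O2 has made 32% of its change in bond order. On average the two forming bonds stand at 41% of their change in bond order. The pair of forming bonds has a synchronicity of 0.78 at the transition state. Along the path the bonds change in one stage. The blind forecast that the transition state would be central holds: this is a central transition state.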